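Bonds to make in `[CH:2]#[N+:8][CH2-:1].C[Si](C)(C)CC[C:7]#[CH:4]>>C[Si](C)(C)CC[C:7]1=[CH:4][CH:2]=[N:8][CH2:1]1`: C2-C4 forms and C1-C7 forms, and nothing in the drawing breaks. Both new bonds run between the small fragment `[CH:2]#[N+:8][CH2-:1]` and the alkyne `[CH:4]#[C:7]CC[Si](C)(C)C`. In the fragment N8 sits between C1 and C2, with the formal plus charge on N8 and the formal minus charge on C1. C2 bonds to the terminal alkyne carbon C4, and C1 bonds to the inner alkyne carbon C7. C4-C7 is drawn triple in the alkyne and double in the product, and C2-N8 likewise goes from triple to double. The product `C[Si](C)(C)CCC1=CC=NC1` has a five-membered ring with one nitrogen in it. All eight members share this whole skeleton, and the small fragment is the same every time.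

What varies is one group on the alkyne, and it never touches a reacting atom. C7 carries a methylene, and the varied group hangs on that methylene, two bonds out from C7. Sorting by what is drawn gives three sets. The fluoro member `C#CCF` has a fluorine straight on the methylene, and it stands alone in that respect. Three members have a benzene ring straight on the methylene: 4-methoxyphenyl `C#CCc1ccc(OC)cc1`, 3-chlorophenyl `C#CCc1cccc(Cl)c1` and 4-methylphenyl `C#CCc1ccc(C)cc1`. The remaining four put a further saturated carbon on the methylene: benzyl `C#CCCc1ccccc1`, difluoromethyl `C#CCC(F)F`, dimethoxymethyl `C#CCC(OC)OC`, and (trimethylsilyl)methyl, whose alkyne is drawn above. That further carbon carries a phenyl ring, two fluorines, two methoxy groups or a trimethylsilyl group, in the same order.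

How high are the barriers, and how do these sets sit among them? Energies are given in electronic energy at ωB97M-V/def2-TZVP//B3LYP-D3(BJ)/def2-SVP in the gas phase, unless something else is named, and a barrier is counted from the complex of the two partners. The lowest barrier in electronic energy above the complex of the two partners at ωB97M-V/def2-TZVP//B3LYP-D3(BJ)/def2-SVP in the gas phase in the series is 8.8 kcal/mol, for the fluoro member. Across all eight the calculation spans a range of 5.9 kcal/mol between the lowest and the highest value of the barrier in electronic energy above the complex of the two partners at ωB97M-V/def2-TZVP//B3LYP-D3(BJ)/def2-SVP in the gas phase in the series. Setting two members of the saturated-carbon set side by side, the barrier in electronic energy above the complex of the two partners at ωB97M-V/def2-TZVP//B3LYP-D3(BJ)/def2-SVP in the gas phase for the dimethoxymethyl member, 14.7 kcal/mol, is higher than that for the (trimethylsilyl)methyl member, 13.4 kcal/mol. For the other two of that set, the barrier in electronic energy above the complex of the two partners at ωB97M-V/def2-TZVP//B3LYP-D3(BJ)/def2-SVP in the gas phase for the difluoromethyl member, 12.3 kcal/mol, is lower than that for the benzyl member, 14.2 kcal/mol. Among the members with the benzene ring on the methylene, the barrier in electronic energy above the complex of the two partners at ωB97M-V/def2-TZVP//B3LYP-D3(BJ)/def2-SVP in the gas phase for the 4-methoxyphenyl member, 13.6 kcal/mol, and that for the 3-chlorophenyl member, 13.8 kcal/mol, are about the same. The third of them has a 13.5 kcal/mol barrier in electronic energy above the complex of the two partners at ωB97M-V/def2-TZVP//B3LYP-D3(BJ)/def2-SVP in the gas phase for the 4-methylphenyl member.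

Next, one quantity from the geometry: how long is C1-C7 at the saddle point in each member? In rising order of the length of C1-C7 at the transition state: the (trimethylsilyl)methyl member, 2.45 Å, and the 4-methoxyphenyl member, 2.46 Å, and the 4-methylphenyl member, 2.46 Å, and the benzyl member, 2.46 Å, and the 3-chlorophenyl member, 2.47 Å, and the difluoromethyl member, 2.47 Å, and the dimethoxymethyl member, 2.47 Å, about the same; the fluoro member, 2.57 Å. And which of the two distances is the shorter in the fluoro member? C1-C7 at the transition state of the fluoro member, 2.57 Å, is longer than C2-C4, 2.39 Å. What about the (trimethylsilyl)methyl member? C2-C4 at the transition state of the (trimethylsilyl)methyl member, 2.44 Å, and C1-C7, 2.45 Å, are about the same.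

Distances are one measure, bond orders another. By bond order is meant the Wiberg bond order in the IAO basis, at B3LYP-D3(BJ)/def2-SVP. Where on the path does the saddle point lie? The transition state is early in all eight members. Looking at the fluoro member in bond order, C2-C4 has covered 20% of the way to its product bond order at the transition state of the fluoro member, and C1-C7 has covered 17% of the way to its product bond order. C2-C4 and C1-C7 are about equally far along at the transition state of the fluoro member. For comparison, C2-C4 has covered 20% of the way to its product bond order at the transition state of the (trimethylsilyl)methyl member, and C1-C7 has covered 21% of the way to its product bond order.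

Now the reaction energies, set by set. The fluoro alkyne has a reaction energy for the fluoro member of -95.1 kcal/mol in electronic energy between the minima at the two ends of the path at ωB97M-V/def2-TZVP//B3LYP-D3(BJ)/def2-SVP in the gas phase. With the benzene ring on the methylene, the calculation has a reaction energy for the 4-methoxyphenyl member of -91.3 kcal/mol in electronic energy between the minima at the two ends of the path at ωB97M-V/def2-TZVP//B3LYP-D3(BJ)/def2-SVP in the gas phase, a reaction energy for the 3-chlorophenyl member of -90.8 kcal/mol in electronic energy between the minima at the two ends of the path at ωB97M-V/def2-TZVP//B3LYP-D3(BJ)/def2-SVP in the gas phase and a reaction energy for the 4-methylphenyl member of -91.4 kcal/mol in electronic energy between the minima at the two ends of the path at ωB97M-V/def2-TZVP//B3LYP-D3(BJ)/def2-SVP in the gas phase. The saturated-carbon set has a reaction energy for the benzyl member of -90.0 kcal/mol in electronic energy between the minima at the two ends of the path at ωB97M-V/def2-TZVP//B3LYP-D3(BJ)/def2-SVP in the gas phase and a reaction energy for the difluoromethyl member of -92.0 kcal/mol in electronic energy between the minima at the two ends of the path at ωB97M-V/def2-TZVP//B3LYP-D3(BJ)/def2-SVP in the gas phase. Its other two have a reaction energy for the dimethoxymethyl member of -90.7 kcal/mol in electronic energy between the minima at the two ends of the path at ωB97M-V/def2-TZVP//B3LYP-D3(BJ)/def2-SVP in the gas phase and a reaction energy for the (trimethylsilyl)methyl member of -92.2 kcal/mol in electronic energy between the minima at the two ends of the path at ωB97M-V/def2-TZVP//B3LYP-D3(BJ)/def2-SVP in the gas phase. Does the reaction energy go along with the barrier here?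

Among the eight members, in every pair that differs in both, the lower barrier in electronic energy above the complex of the two partners at ωB97M-V/def2-TZVP//B3LYP-D3(BJ)/def2-SVP in the gas phase goes with the lower reaction energy between the minima at the two ends of the path; in five further pairs the barrier differs though the reaction energy does not.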